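`CC(=O)O/[CH:8]=[CH:1]/[CH:9]=[CH2:4].O=[N+]([O-])[CH:7]=[CH2:6]`

Six carbon atoms make up the ring in which everything happens: C8, C1, C9 and C4 of the diene `[CH2:4]=[CH:9]/[CH:1]=[CH:8]/OC(C)=O`, and C6 and C7 of its partner `[CH2:6]=[CH:7][N+](=O)[O-]`. The acetoxy group stands on C8, the nitro group on C7. Written with labels, the step is `CC(=O)O/[CH:8]=[CH:1]/[CH:9]=[CH2:4].O=[N+]([O-])[CH:7]=[CH2:6]>>CC(=O)O[C@@H:8]1[CH:1]=[CH:9][CH2:4][CH2:6][C@@H:7]1[N+](=O)[O-]`.

What has to change? C4-C6 forms and C8-C7 forms, which closes the ring. Inside the diene, C4-C9 drops to a single bond and C1-C8 drops to a single bond, while C9-C1 rises to a double bond. In the nitroalkene, C6-C7 drops to a single bond. The transition state located for this step is the endo one, with the reacting atoms in a ring of six.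

How high is the saddle point, and from where is that height counted? A convention is needed before any value can be read: barriers are counted from the separated molecules; unless something else is named they are given in electronic energy, in the gas phase, at ωB97M-V/def2-TZVP//B3LYP-D3(BJ)/def2-SVP.

With that settled, what is the climb from the two free molecules? The computed answer is a barrier in electronic energy above the separated molecules at ωB97M-V/def2-TZVP//B3LYP-D3(BJ)/def2-SVP in the gas phase that comes to 10.4 kcal/mol.

Is that the only starting point from which the count can begin? The optimised structures offer a second one, and from it the calculation finds a barrier in electronic energy above the complex of the two partners at ωB97M-V/def2-TZVP//B3LYP-D3(BJ)/def2-SVP in the gas phase that comes to 14.3 kcal/mol.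

How far apart do the two zeros lie at the level of the geometry itself? In the calculation, counted from the complex of the two partners the barrier in electronic energy at B3LYP-D3(BJ)/def2-SVP in the gas phase is 6.9 kcal/mol higher than counted from the separated molecules. Keep basis-set superposition in mind: with a double-zeta basis, partners that sit close use each other's basis functions, so the complex and the saddle point both come out a few kcal/mol too low relative to the separated molecules.

What do other levels make of the same geometries? Here with the saddle point and the minima on both sides kept as optimised at B3LYP-D3(BJ)/def2-SVP, the barrier in electronic energy above the separated molecules in the gas phase comes to 2.1 kcal/mol at B3LYP-D3(BJ)/def2-SVP, 8.9 kcal/mol at M06-2X/def2-TZVP, 5.1 kcal/mol at PBE0-D3(BJ)/def2-TZVP and 10.4 kcal/mol at ωB97M-V/def2-TZVP.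

How does each stand against the level of the geometry? For one functional, in electronic energy in the gas phase, the change from B3LYP-D3(BJ)/def2-SVP to M06-2X/def2-TZVP//B3LYP-D3(BJ)/def2-SVP raises the barrier, counted from the separated molecules, by 6.7 kcal/mol. For the other, in electronic energy in the gas phase, the change from B3LYP-D3(BJ)/def2-SVP to PBE0-D3(BJ)/def2-TZVP//B3LYP-D3(BJ)/def2-SVP raises the barrier, counted from the separated molecules, by 3.0 kcal/mol.

What does a surrounding medium do to the climb? For the first continuum tried, going from the gas phase to a conductor-like polarizable continuum model of toluene at B3LYP-D3(BJ)/def2-SVP, in electronic energy, moves the barrier, counted from the separated molecules, by 0.5 kcal/mol, which counts as about the same. For the second, going from the gas phase to a conductor-like polarizable continuum model of acetonitrile at B3LYP-D3(BJ)/def2-SVP, in electronic energy, moves the barrier, counted from the separated molecules, by 0.7 kcal/mol, which counts as about the same.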